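`O=[C:4]=[CH:5]Cl.COCC[CH:1]=[O:3]>>COCC[C@@H:1]1[C@@H:5](Cl)[C:4](=O)[O:3]1`

`O=[C:4]=[CH:5]F.COCC[CH:1]=[O:3]>>COCC[C@@H:1]1[C@@H:5](F)[C:4](=O)[O:3]1`

Each of the two reactions drawn here, read from left to right, is a [2+2] cycloaddition of a ketene with a carbonyl compound to a beta-lactone.

What stays the same in both reactions is the aldehyde. Its carbonyl carbon is C1, its carbonyl oxygen is O3, and C1 carries a two-carbon chain that ends in a methoxy group. That chain takes no part in the bond changes and comes through untouched. The other partner is a ketene in each case, with the central carbon C4 double-bonded to its own oxygen and to C5, and with C5 carrying one hydrogen and one halogen.

In the chloro member and the fluoro member alike, two bonds form: C5-C1 and C4-O3. None breaks as drawn. C5-C4 drops to a single bond, and C1-O3 drops to a single bond.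

The one group that changes is that halogen: chlorine in the chloro member, fluorine in the fluoro member. It sits directly on C5, a reacting atom that gains the new bond to C1, and one bond away from C4.

Each product is a beta-lactone with a four-membered ring. The ring runs from C1 through C5 and C4 to O3 and closes back on C1. C4 is now the ring carbonyl, C5 holds the halogen, and C1 holds the methoxy chain.

Gaps of 1.0 kcal/mol or less are left uncalled; both members' barriers are counted from the separated molecules; every barrier below is computed at B3LYP-D3(BJ)/def2-SVP in the gas phase; one set of geometries, from B3LYP-D3(BJ)/def2-SVP, serves both kinds of energy, and the harmonic frequencies come from there too; for the free energies every molecule counts as an ideal gas at 1 atm and 298.15 K; the free energy, unlike the electronic energy, counts that two separate molecules give up free motion to reach one saddle point.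

The chloro member's barrier stands at 9.2 kcal/mol and the fluoro member's at 4.6 kcal/mol in electronic energy; between the two lies a gap of 4.6 kcal/mol, the fluoro member being the lower.

The barriers in free energy are 24.0 kcal/mol for the chloro member and 19.3 kcal/mol for the fluoro member: the fluoro member has the lower barrier, by 4.7 kcal/mol.

The change from electronic energy to free energy moves the chloro member's barrier by +14.8 kcal/mol and the fluoro member's by +14.7 kcal/mol; the gap, the fluoro member's barrier less the chloro member's, goes from -4.6 kcal/mol to -4.7 kcal/mol: a move of 0.1 kcal/mol.

Taking the counted pairs of the class together, 461 pairs of 357 reactions, a single barrier moves by a median of 14.1 kcal/mol, the gap of a pair by a median of 0.3 kcal/mol, signs left aside; eight of ten gaps stay within 0.8 kcal/mol; the order that is called in electronic energy, in 338 pairs, stands in free energy in 325, is turned round in none and is too close to call in 13; this pair is among those counted.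

When a further pair of the class is taken up, the gap in electronic energy stands for the gap in free energy, give or take 0.8 kcal/mol in eight cases of ten; a single barrier is another matter: its median move, 14.1 kcal/mol, is at least twice the gap's, 0.3 kcal/mol; these numbers are on the change of the kind of energy alone, not on how true the harmonic treatment is.

The gap of this pair moves by 0.1 kcal/mol, which lies within the 0.8 kcal/mol that covers eight cases of ten; the pair's order holds: the fluoro member has the lower barrier in electronic energy and in free energy.

How often such an estimate holds was counted on some computed cases of the class; for further cases it may hold less often.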